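Take the bonds that have to be made and broken, by their atom labels, and read them off this reaction: `FC(F)(F)[C:4]([CH:7]=[C:9]=[O:5])=[O:3].C[C:10](C(F)(F)F)=[O:8]>>C[C@@:10]1(C(F)(F)F)[O:3][C:4](C(F)(F)F)=[CH:7][C:9](=[O:5])[O:8]1`. What has to be made? O3-C10 forms, and C9-O8 forms: two new bonds, each joining one molecule to the other. What has to be broken? As drawn, no connection between two atoms goes entirely; what you see instead are changes of order. C10-O8 drops to a single bond. O3-C4 drops to a single bond. C7-C9 drops to a single bond. C4-C7 rises to a double bond. As drawn, from left to right, this step is a [4+2] cycloaddition of an alpha-oxoketene with a carbonyl compound to a 1,3-dioxin-4-one.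

Now go through the two molecules, one at a time. The left-hand one is `[O:5]=[C:9]=[CH:7][C:4](=[O:3])C(F)(F)F`. Its reacting atoms make a chain of four: O3, C4, C7 and C9. O3 is the carbonyl oxygen on C4, and C4 also bears a trifluoromethyl group. C7 bears one hydrogen and stands between C4 and C9. C9 has double bonds to C7 and to O5, and that is the ketene end of the molecule.

And the partner? It is `C[C:10](=[O:8])C(F)(F)F`, and it brings two reacting atoms, C10 and O8, joined by a double bond. C10 bears a methyl group and a trifluoromethyl group. You can see, then, what sits at each new bond: at O3-C10 the carbon end carries those two groups, and the oxygen end is attached to C4 with its own trifluoromethyl group. At C9-O8 the carbon end carries O5 and is attached to C7 with its one hydrogen.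

What do you have in the end? The product is `C[C@:10]1(C(F)(F)F)[O:8][C:9](=[O:5])[CH:7]=[C:4](C(F)(F)F)[O:3]1`. Walk round its ring: C10, O3, C4, C7, C9, O8, and round to C10 again. That makes six ring atoms, four from the one molecule and two from the other. C10 now carries two ring oxygens, the methyl group and the trifluoromethyl group, four different substituents, and the product is drawn with one defined configuration there. C4 keeps its trifluoromethyl group, C7 keeps its hydrogen, and O5 stays on C9 as a carbonyl oxygen outside the ring.

A bond's progress is the share made of its change in Wiberg bond order from end to end of the path; the energies, electronic, in the gas phase, at B3LYP-D3(BJ)/def2-SVP, count from the complex of the two partners. The step has a barrier of 5.4 kcal/mol and a reaction energy of -21.0 kcal/mol. At the saddle point O3-C10 measures 2.06 Å (bond order 0.23) and C9-O8 measures 1.98 Å (bond order 0.27). 26%: so far, on the mean, the two forming bonds have come at the saddle point; over 91 steps of the class, computed alike, the median is 24%, and the middle eight tenths run from 21% to 31%: this step lies inside that span. Of these steps the half with a reaction energy of -23.1 kcal/mol or under has its saddle points at a median of 23%, the other half at 27%: in this class the bonds have come less far at the saddle points of the more downhill steps; this step is of the less downhill half. Beside two other classes computed alike, from the most downhill on, each with its median reaction energy and the median of how far the bonds have come at its saddle points: 39 steps of the kind a gas-phase shift of a hydrogen from oxygen to silicon within the Lewis adduct of a silylene with a single water or alcohol molecule, the second half of the insertion into the O-H bond: -55.9 kcal/mol, 60%; this step's own class, 91 steps: -23.1 kcal/mol, 24%; 181 steps of the kind a retro-Diels-Alder loss of an alkyne from a 7-oxanorbornadiene to a furan: +11.1 kcal/mol, 60%. In this step's class the bonds have come within 7 points of the class's median in eight of ten or more of the steps: so much to allow for on a next step of the class; less far the more downhill that next step is.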